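`O=[c:8]1[o:5][n:4][c:2](-[c:9]2ccc(Cc3ccccc3)nc2)[o:3]1`

Which bonds are made and lost in the step drawn below, and which molecules stand on its two sides?

C2 carries a pyridine ring through the ring carbon C9, and C8 carries a carbonyl oxygen outside the ring that holds both atoms. The step as drawn is `O=[c:8]1[o:5][n:4][c:2](-[c:9]2ccc(Cc3ccccc3)nc2)[o:3]1>>O=[C:8]=[O:5].c1ccc(Cc2cc[c:9]([N:4]=[C:2]=[O:3])cn2)cc1`. The step drawn here, read from left to right, is a loss of carbon dioxide from a dioxazolone to an isocyanate (the Lossen type).

The left side is a single molecule. Its heterocycle has five ring atoms: two carbons, two oxygens and one nitrogen. In ring order they are C8, O5, N4, C2 and O3, and the ring holds one carbon-nitrogen double bond. One ring carbon separates C9 from the pyridine nitrogen. The carbon para to C9 stands next to that nitrogen and bears a benzyl group, in which a methylene carbon links the pyridine ring to a phenyl ring.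

The right side holds two molecules. One is carbon dioxide, `O=[C:8]=[O:5]`, whose carbon C8 bears O5 and the carbonyl oxygen of the reactant. The other is the isocyanate `[O:3]=[C:2]=[N:4][c:9]1ccc(Cc2ccccc2)nc1`, in which N4 is bound to the pyridine carbon C9 and to C2, and C2 ends in O3.

One bond is new: C9-N4 forms. Three bonds are gone: C9-C2 breaks, N4-O5 breaks and C8-O3 breaks. The breaks at O3 and O5 part the two ring carbons: C8 leaves with O5, and C2 stays with N4 and O3. In carbon dioxide, O5-C8 rises to a double bond. In the isocyanate, C2-O3 rises to a double bond.

Electronic energies in the gas phase are used throughout; by reaction energy is meant the difference between the separate, relaxed molecules of the two sides; the two levels differ in how the energy is computed, not in the structures: the geometries are those of B3LYP-D3(BJ)/def2-SVP. The reaction energy of this step is -41.4 kcal/mol at B3LYP-D3(BJ)/def2-SVP, -37.9 kcal/mol at ωB97M-V/def2-TZVP: the reaction energy shifts by +3.5 kcal/mol. In this class, with 256 steps counted, the shift has its median at +3.1 kcal/mol; +2.8 kcal/mol to +3.5 kcal/mol holds eight of ten; this step is among those counted and lies at the upper end of that span. Given a further step of the class, add 3.1 kcal/mol to the value at B3LYP-D3(BJ)/def2-SVP, and the result estimates that step's reaction energy at ωB97M-V/def2-TZVP; 0.4 kcal/mol is the margin, as far as that span reaches from the median; the margin tells how well the one level can stand in for the other in this class, not how accurate either is. Applied to this step, the rule turns -41.4 kcal/mol into -38.3 kcal/mol (plus 3.1 kcal/mol), against -37.9 kcal/mol at ωB97M-V/def2-TZVP, a gap of 0.4 kcal/mol, inside the margin.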